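`C[C@@H:2]1[CH:9]=[C:1](c2ccccc2Cl)[CH2:3][C:4](=O)[O:6]1`

What sits on the reacting atoms? C2 carries a methyl group and is bonded to the ring oxygen O6. C9 stands next to C2 and is joined by the ring double bond to C1, which bears a benzene ring with chlorine in the ortho position. C3 is a methylene group between C1 and the carbonyl carbon C4, and C4 is bonded to O6, which completes a six-membered ring.

The step as drawn is `C[C@@H:2]1[CH:9]=[C:1](c2ccccc2Cl)[CH2:3][C:4](=O)[O:6]1>>C/[CH:2]=[CH:9]\[C:1](c1ccccc1Cl)=[CH2:3].O=[C:4]=[O:6]`.

As drawn, from left to right, this step is a retro-hetero-Diels-Alder loss of carbon dioxide from a 3,6-dihydro-2-pyranone to a diene.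

On the drawn structures C3-C4 and C2-O6 break, C1-C9 drops to a single bond, and C3-C1, C9-C2 and O6-C4 each rise to a double bond.

What should such a split cost? The forecaster reasoned that stretching two sigma bonds at once should make up the bulk of the barrier. The forecaster expected only moderate help from the aryl group on C1 and the methyl group on C2. The forecaster reasoned that carbon dioxide would already be partly formed at the transition state and that this should ease the climb. From the structures one would expect a clearly downhill reaction, since two strong carbon-oxygen double bonds and a conjugated aryl diene would replace an ester. The cis double bond and the twisted aryl ring should trim that gain slightly.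

What has to be agreed before any height means anything? Energies are given in electronic energy at ωB97M-V/def2-TZVP//B3LYP-D3(BJ)/def2-SVP in the gas phase, unless something else is named, and a barrier is counted from the reactant at its lowest located minimum.

How high, then, is the saddle point? The calculation gives a barrier of 47.4 kcal/mol in electronic energy above the reactant at its lowest located minimum at ωB97M-V/def2-TZVP//B3LYP-D3(BJ)/def2-SVP in the gas phase. The blind forecast of 36.0 kcal/mol for the barrier in electronic energy above the reactant at its lowest located minimum at ωB97M-V/def2-TZVP//B3LYP-D3(BJ)/def2-SVP in the gas phase came out 11.4 kcal/mol too low.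

Is that the only barrier one could quote? Zero-point energy is the vibrational energy that a molecule keeps even at absolute zero. Counting it, the calculation arrives at a barrier of 45.1 kcal/mol in electronic energy with zero-point energy above the reactant at its lowest located minimum at ωB97M-V/def2-TZVP//B3LYP-D3(BJ)/def2-SVP in the gas phase. The free energy comes as a barrier of 45.6 kcal/mol in free energy (harmonic, 1 atm) above the reactant at its lowest located minimum at ωB97M-V/def2-TZVP//B3LYP-D3(BJ)/def2-SVP in the gas phase. The other treatment of the low modes and the other standard state bring a barrier of 45.2 kcal/mol in free energy (low modes after Grimme, 1 M) above the reactant at its lowest located minimum at ωB97M-V/def2-TZVP//B3LYP-D3(BJ)/def2-SVP in the gas phase.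

Does the height depend on the method? With the saddle point and the minima on both sides kept as optimised at B3LYP-D3(BJ)/def2-SVP, the barrier in electronic energy above the reactant at its lowest located minimum in the gas phase comes to 40.3 kcal/mol at B3LYP-D3(BJ)/def2-SVP, 39.2 kcal/mol at B3LYP-D3(BJ)/6-31G(d), 50.0 kcal/mol at M06-2X/6-31G(d), 44.8 kcal/mol at ωB97X-D/6-311+G(d,p) and 47.4 kcal/mol at ωB97M-V/def2-TZVP.

What of a surrounding medium? Going from the gas phase to a conductor-like polarizable continuum model of acetonitrile at B3LYP-D3(BJ)/def2-SVP, in electronic energy, lowers the barrier, counted from the reactant at its lowest located minimum, by 2.6 kcal/mol.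

Where does the step lead? The path closes with a reaction energy in electronic energy between the minima at the two ends of the path at ωB97M-V/def2-TZVP//B3LYP-D3(BJ)/def2-SVP in the gas phase that comes to 2.3 kcal/mol. The blind forecast of -20.0 kcal/mol for the reaction energy in electronic energy between the separate, relaxed molecules of the two sides at ωB97M-V/def2-TZVP//B3LYP-D3(BJ)/def2-SVP in the gas phase came out 25.8 kcal/mol too low.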